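Bonds to break, reading `COC(=O)[C:10]1=[C:2](C(C)=O)[O:9][C:8](=[O:7])[C:4]1=[O:3]>>COC(=O)[C:10]([C:2](C(C)=O)=[O:9])=[C:4]=[O:3].[C-:8]#[O+:7]`: O9-C8 and C8-C4. The step drawn here, read from left to right, is a loss of carbon monoxide from a furan-2,3-dione to an alpha-oxoketene. The reactant `COC(=O)[C:10]1=[C:2](C(C)=O)[O:9][C:8](=[O:7])[C:4]1=[O:3]` is a five-membered ring holding one oxygen. By labels: C10 is double-bonded to C2, C2 is joined to O9, O9 to C8, C8 to C4, and C4 back to C10. C8 carries O7 as a carbonyl oxygen and C4 carries O3 the same way, so the ring has two adjacent carbonyl carbons, and C8 is also bonded to the ring oxygen. Outside the ring, C10 bears the methyl ester group and C2 bears the acetyl group. The product side has two molecules. One is `[C-:8]#[O+:7]`, carbon monoxide, made of C8 and O7 alone, with a formal minus on carbon and a formal plus on oxygen; C8-O7, drawn double in the ring, is drawn triple here. The other is the open-chain `COC(=O)[C:10](=[C:4]=[O:3])[C:2](=[O:9])C(C)=O`. In it C4-C10 rises to a double bond, which gives the ketene unit of O3, C4 and C10. C10-C2 drops to a single bond. O9-C2 rises to a double bond, which makes C2 a ketone carbon right beside the acetyl carbonyl. Both levels are run on one set of geometries, from B3LYP-D3(BJ)/def2-SVP; a reaction energy is the difference between the separate, relaxed molecules of the two sides; all energies are electronic energies in the gas phase. For this step the calculation gives a reaction energy of 11.1 kcal/mol at B3LYP-D3(BJ)/def2-SVP and of 5.2 kcal/mol at ωB97M-V/def2-TZVP: a shift of -5.9 kcal/mol. For this class (350 counted steps), the median shift is -8.0 kcal/mol and eight of ten fall between -8.7 kcal/mol and -6.3 kcal/mol; this step, one of those counted, lies over that span. On a further step of the class, take 8.0 kcal/mol off the value at B3LYP-D3(BJ)/def2-SVP, and the result estimates that step's reaction energy at ωB97M-V/def2-TZVP, with a margin of 1.7 kcal/mol, that span's farthest reach from its median; the margin is on the shift between the two levels alone, not on how accurate either level is. This step by the rule: 11.1 kcal/mol less 8.0 kcal/mol comes to 3.1 kcal/mol, where ωB97M-V/def2-TZVP gives 5.2 kcal/mol; the difference, 2.1 kcal/mol, is outside the margin.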